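`Br[C:6]#[N+:9][O-:7].FC(F)(F)[N:1]=[CH2:3]>>FC(F)(F)[N:1]1[C:6](Br)=[N:9][O:7][CH2:3]1`

`Br[C:6]#[N+:9][O-:7].N#CC[N:1]=[CH2:3]>>N#CC[N:1]1[C:6](Br)=[N:9][O:7][CH2:3]1`

The pair shown is made of two reactions of a single class: from left to right as drawn, a 1,3-dipolar cycloaddition of a nitrile oxide to an imine each time.

The same nitrile oxide stands on the left-hand side of the trifluoromethyl member and of the cyanomethyl member: a chain of C6, N9 and O7, with bromine on C6, a triple bond between C6 and N9, a positive formal charge on N9 and a negative one on O7. Beside it stands an imine in each case, its methylene end C3 joined by a double bond to N1. The right-hand side of each reaction is one uncharged molecule, a ring of five atoms in the sequence N1, C6, N9, O7, C3. Two bonds stand there that the left-hand side lacks: C6-N1 and O7-C3 form. C6-N9, triple on the left, is a double bond on the right, and N1-C3 drops to a single bond. No connection between two atoms is gone. The one group that is changed is the substituent on N1, an atom whose bonds change, and it stands on N1 on both sides. In the trifluoromethyl member, N1 bears a carbon with three fluorine atoms; in the cyanomethyl member, N1 bears a methylene carbon, and the cyano group stands on that carbon, one atom away from N1.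

The level B3LYP-D3(BJ)/def2-SVP and electronic energy are common to the four reaction energies; structures are not part of the comparison: reactants and products are the gas-phase ones in both media; lower means further towards the negative; at 1.0 kcal/mol or less apart, two reaction energies are too close to call; either member's reaction energy is a difference between the separate, relaxed molecules of the two sides: right-hand side less left-hand side.

The trifluoromethyl member has a reaction energy of -42.3 kcal/mol in the gas phase, the cyanomethyl member one of -44.2 kcal/mol; the two differ by 1.9 kcal/mol, with the cyanomethyl member the lower.

In a conductor-like polarizable continuum model of acetonitrile the reaction energy of the trifluoromethyl member is -40.3 kcal/mol and that of the cyanomethyl member -45.1 kcal/mol: a difference of 4.8 kcal/mol, and the cyanomethyl member lies lower.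

On paper, the cyanomethyl member's reaction forwards and the trifluoromethyl member's backwards add up to an exchange, whose energy is the cyanomethyl member's reaction energy less the trifluoromethyl member's.

As the medium changes, the trifluoromethyl member's reaction energy shifts by +2.0 kcal/mol, the cyanomethyl member's by -0.9 kcal/mol; that takes the difference from -1.9 kcal/mol to -4.8 kcal/mol: a change of 2.9 kcal/mol.

For 79 pairs from 66 reactions of the class, one reaction energy shifts by 0.7 kcal/mol and a pair's difference by 0.8 kcal/mol (median sizes); in eight pairs out of ten the difference changes by 1.4 kcal/mol at most; a lower member can be named in the gas phase in 66 pairs: in the conductor-like model of acetonitrile the same member is lower in 65, the other in none, and the call is too close in 1; this pair is part of that count.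

Looking ahead to the next pair of this class, take the difference as it stands in the gas phase and use that value in the conductor-like model of acetonitrile: eight pairs out of ten stay within 1.4 kcal/mol; the lower member stays the lower in 65 of 66 pairs that can be ranked; for a single reaction energy the median shift, 0.7 kcal/mol, is not above the 0.8 kcal/mol by which a difference changes; whether the continuum model is right in itself, these counts do not say.

For this pair the rule is off by 2.9 kcal/mol, a miss outside the 1.4 kcal/mol that covers eight pairs in ten; in the gas phase as in the conductor-like model of acetonitrile, the lower reaction energy belongs to the cyanomethyl member.

How often such an estimate holds was counted on some computed cases of the class; for further cases it may hold less often.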